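`C[n:1]1[n:8][n:5][c:7](C(F)(F)F)[n:2]1`

Two bonds have to break: C7-N5 and N1-N8. I see no bond that forms between atoms that were apart. The rest is a change of order among atoms that stay linked. N8 and N5 leave as dinitrogen, and N8-N5 is drawn there as a triple bond. C7-N2 is drawn as a triple bond in the other product. N1 and N2 stay joined. N1 keeps its methyl group, and C7 keeps its trifluoromethyl group.

I write the structures down. The start is `Cn1nnc(C(F)(F)F)n1`, a five-membered ring of four nitrogens and one carbon. The products are `C[N-][N+]#CC(F)(F)F` and `N#N`.

As drawn, from left to right, this step is a loss of dinitrogen from a 2,5-disubstituted tetrazole to a nitrile imine.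

That much I can read off the drawing. Heights I cannot. The saddle point and the minima on both sides were optimised at B3LYP-D3(BJ)/def2-SVP. Every other level here is a single point on those geometries. So I have three questions. How high is the barrier at the geometry's own level? What is the reaction energy there? And how far does each number shift from level to level?

I fix the convention now: barriers are counted from the reactant at its lowest located minimum; unless something else is named they are given in electronic energy, in the gas phase, at B3LYP-D3(BJ)/def2-SVP. I start with the geometry's own level. The calculation finds a 45.1 kcal/mol barrier in electronic energy above the reactant at its lowest located minimum at B3LYP-D3(BJ)/def2-SVP in the gas phase. For the two sides I note a 26.4 kcal/mol reaction energy in electronic energy between the separate, relaxed molecules of the two sides at B3LYP-D3(BJ)/def2-SVP in the gas phase.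

Now the other levels, one by one. Next comes the level whose name carries the basis set of the geometry's own level. How high is the saddle point here? On those geometries I get a 45.1 kcal/mol barrier in electronic energy above the reactant at its lowest located minimum at B3LYP/def2-SVP//B3LYP-D3(BJ)/def2-SVP in the gas phase. And the two sides? I write down a 23.1 kcal/mol reaction energy in electronic energy between the separate, relaxed molecules of the two sides at B3LYP/def2-SVP//B3LYP-D3(BJ)/def2-SVP in the gas phase. Set against B3LYP-D3(BJ)/def2-SVP, B3LYP/def2-SVP//B3LYP-D3(BJ)/def2-SVP moves the barrier, counted from the reactant at its lowest located minimum, by 0.0 kcal/mol, which counts as about the same, both in electronic energy in the gas phase.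

Then I change the basis set. What is the barrier now? On the same geometries the calculation yields a 44.4 kcal/mol barrier in electronic energy above the reactant at its lowest located minimum at B3LYP/6-31G(d)//B3LYP-D3(BJ)/def2-SVP in the gas phase. The two sides stand at a 23.8 kcal/mol reaction energy in electronic energy between the separate, relaxed molecules of the two sides at B3LYP/6-31G(d)//B3LYP-D3(BJ)/def2-SVP in the gas phase. Set against B3LYP-D3(BJ)/def2-SVP, B3LYP/6-31G(d)//B3LYP-D3(BJ)/def2-SVP moves the barrier, counted from the reactant at its lowest located minimum, by 0.6 kcal/mol, which counts as about the same, both in electronic energy in the gas phase.

One level remains. It has another functional and another basis set in its name. What does it give for the saddle point? I get a 52.3 kcal/mol barrier in electronic energy above the reactant at its lowest located minimum at M06-2X/def2-TZVP//B3LYP-D3(BJ)/def2-SVP in the gas phase. For the two sides I get a 23.7 kcal/mol reaction energy in electronic energy between the separate, relaxed molecules of the two sides at M06-2X/def2-TZVP//B3LYP-D3(BJ)/def2-SVP in the gas phase. Set against B3LYP-D3(BJ)/def2-SVP, M06-2X/def2-TZVP//B3LYP-D3(BJ)/def2-SVP raises the barrier, counted from the reactant at its lowest located minimum, by 7.3 kcal/mol, both in electronic energy in the gas phase.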